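The question: how far does the barrier of the step below differ between levels of theory applied to the same optimised structures?

The step as drawn is `[CH:1]#[N+:9][CH2-:4].C[C:3](C)=[CH:8]C(F)(F)F>>C[C:3]1(C)[CH2:4][N:9]=[CH:1][C@H:8]1C(F)(F)F`. In `[CH:1]#[N+:9][CH2-:4]`, C1 bears one hydrogen and is triply bonded to N9, which carries the formal positive charge. On the other side of N9 stands C4, a methylene end with the formal negative charge. In `C[C:3](C)=[CH:8]C(F)(F)F`, C3 bears two methyl groups, while its doubly bonded neighbour C8 bears one hydrogen and the trifluoromethyl group. Reading across the arrow, C1-C8 forms and C4-C3 forms, C1-N9 drops to a double bond, and C8-C3 drops to a single bond. A five-membered ring closes through C3, C4, N9, C1 and C8, with both methyl groups on C3 and the trifluoromethyl group on C8. The step drawn here, read from left to right, is a 1,3-dipolar cycloaddition of a nitrile ylide to an alkene.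

The saddle point and the minima on both sides were optimised at B3LYP-D3(BJ)/def2-SVP, and each of the other three levels is a single point on those geometries. What does going from the geometry's own level to each of the others do to the barrier? How high is the barrier at each level? And what reaction energy belongs to each?

What follows is electronic energy at B3LYP-D3(BJ)/def2-SVP in the gas phase, with each barrier counted from the separated molecules, wherever nothing else is named.

Take the shifts in turn, beginning with one functional on one basis set. From B3LYP-D3(BJ)/def2-SVP to M06-2X/6-31G(d)//B3LYP-D3(BJ)/def2-SVP the barrier, counted from the separated molecules, moves by 0.1 kcal/mol: the two values count as about the same; both barriers are in electronic energy in the gas phase. The next level keeps that functional and takes another basis set. From B3LYP-D3(BJ)/def2-SVP to M06-2X/def2-TZVP//B3LYP-D3(BJ)/def2-SVP the barrier, counted from the separated molecules, rises by 3.4 kcal/mol; both barriers are in electronic energy in the gas phase. The remaining level keeps this basis set and takes another functional. From B3LYP-D3(BJ)/def2-SVP to ωB97M-V/def2-TZVP//B3LYP-D3(BJ)/def2-SVP the barrier, counted from the separated molecules, rises by 3.5 kcal/mol; both barriers are in electronic energy in the gas phase.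

Now the barriers themselves, in the same order of levels. On the geometries optimised at B3LYP-D3(BJ)/def2-SVP, the saddle point's and those of the minima on both sides, the barrier in electronic energy above the separated molecules in the gas phase comes to 4.3 kcal/mol at B3LYP-D3(BJ)/def2-SVP, 4.2 kcal/mol at M06-2X/6-31G(d), 7.7 kcal/mol at M06-2X/def2-TZVP and 7.8 kcal/mol at ωB97M-V/def2-TZVP.

The reaction energies come in that order too. The geometry's own level gives the step a -69.2 kcal/mol reaction energy in electronic energy between the separate, relaxed molecules of the two sides at B3LYP-D3(BJ)/def2-SVP in the gas phase. Next stands a -79.8 kcal/mol reaction energy in electronic energy between the separate, relaxed molecules of the two sides at M06-2X/6-31G(d)//B3LYP-D3(BJ)/def2-SVP in the gas phase. The third entry in the series is a -71.4 kcal/mol reaction energy in electronic energy between the separate, relaxed molecules of the two sides at M06-2X/def2-TZVP//B3LYP-D3(BJ)/def2-SVP in the gas phase. The series closes with a -74.9 kcal/mol reaction energy in electronic energy between the separate, relaxed molecules of the two sides at ωB97M-V/def2-TZVP//B3LYP-D3(BJ)/def2-SVP in the gas phase.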